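`C1CC1[C:2]#[N+:7][O-:6].C[C:8]#[CH:9]`

A cyclopropyl group sits on C2 of `C1CC1[C:2]#[N+:7][O-:6]`, whose chain C2, N7, O6 has a formal positive charge on N7 and a formal negative charge on O6. Propyne, `C[C:8]#[CH:9]`, carries a methyl group on C8, and C9 at the other end of its triple bond bears one hydrogen. The reaction as drawn is `C1CC1[C:2]#[N+:7][O-:6].C[C:8]#[CH:9]>>C[c:8]1[o:6][n:7][c:2](C2CC2)[cH:9]1`. As drawn, from left to right, this step is a 1,3-dipolar cycloaddition of a nitrile oxide to an alkyne. Two bonds form: C2-C9 joins the carbon bearing the cyclopropyl group to the terminal alkyne carbon, and O6-C8 joins the oxygen to the carbon bearing the methyl group. C2-N7, a triple bond in the reactant, is a double bond in the product as drawn, and C9-C8 drops to a double bond. The product `C[c:8]1[cH:9][c:2](C2CC2)[n:7][o:6]1` has a five-membered ring running O6, N7, C2, C9, C8. As its zero a barrier has the separated molecules; the structures are the gas-phase ones throughout, and a solvent model is laid on them in single-point calculations; all barriers rest on electronic energies from B3LYP-D3(BJ)/def2-SVP. This step's barrier is 10.1 kcal/mol in the gas phase and 12.3 kcal/mol in a conductor-like polarizable continuum model of acetonitrile: the change of medium shifts the barrier by +2.2 kcal/mol. Looking at all 285 counted steps of this class, a median shift of +2.0 kcal/mol is found, and a span of +1.1 kcal/mol to +2.9 kcal/mol for eight of ten; this step belongs to those counted and lies within that span. As for a further step of this class, add 2.0 kcal/mol to the value in the gas phase, and the result estimates that step's barrier in the conductor-like model of acetonitrile, in most cases within 0.9 kcal/mol, the span's greatest distance from the median; the margin is on the shift alone, not on how true the continuum model is. On the present step 10.1 kcal/mol plus 2.0 kcal/mol comes out at 12.1 kcal/mol, beside 12.3 kcal/mol computed in the conductor-like model of acetonitrile; the gap, 0.2 kcal/mol, lies inside the margin; had nothing been added, 2.2 kcal/mol would lie between the two.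

How often such an estimate holds was counted on some computed cases of the class; for further cases it may hold less often.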